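In the reaction `CCOC(=O)[C:4]#[N+:6][S-:8].CC[C:7]#[C:1]C(=O)OC>>CCOC(=O)[c:4]1[n:6][s:8][c:7](CC)[c:1]1C(=O)OC`, C4 of the nitrile sulfide bears an ethyl ester group, while in the alkyne C1 bears a methyl ester group and C7 bears an ethyl group; S8 carries no substituent.

The step drawn here, read from left to right, is a 1,3-dipolar cycloaddition of a nitrile sulfide to an alkyne.

The three-atom unit of `CCOC(=O)[C:4]#[N+:6][S-:8]` runs from C4 through N6 to S8, with a triple bond between C4 and N6, a formal positive charge on N6 and a formal negative charge on S8. The partner `CC[C:7]#[C:1]C(=O)OC` contributes two atoms, C7 and C1, joined by a triple bond. The two ends of the three-atom unit can pair with the two alkyne carbons in two ways, and the drawing shows one of them. C4-C1 forms between the two ester-bearing carbons, and S8-C7 forms between the sulfur and the ethyl-bearing carbon. These two new bonds close a five-membered ring of C4, N6, S8, C7 and C1 in `CCOC(=O)[c:4]1[n:6][s:8][c:7](CC)[c:1]1C(=O)OC`. C4-N6 and C1-C7, each triple in its reactant, are double bonds in a Kekulé drawing of this product, which carries no formal charges. The two ester groups stand on adjacent ring carbons, and the ethyl group stands on the ring carbon bonded to sulfur.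

No structure was relaxed in a solvent model: each such model acts on the gas-phase geometries as they are; the zero of every barrier is the separated molecules; all barriers rest on electronic energies from B3LYP-D3(BJ)/def2-SVP.

For this step the calculation gives a barrier of 2.4 kcal/mol in the gas phase and of 5.4 kcal/mol in a conductor-like polarizable continuum model of acetonitrile, and the shift is +3.0 kcal/mol.

Taking the 413 counted steps of the class together, the median of the shifts is +2.5 kcal/mol, and +1.9 kcal/mol to +3.8 kcal/mol is the span of eight in ten; this step, itself counted, lies within that span.

Turning to a further step of this class, the barrier in the conductor-like model of acetonitrile is estimated as the one in the gas phase plus 2.5 kcal/mol, in most cases within 1.3 kcal/mol (so far does the span reach from its median); the margin tells how well the one medium's barrier can stand in for the other's, nothing on the continuum model's accuracy; the margin of this class is larger than half of its median shift (1.3 kcal/mol against 2.5 kcal/mol): in eight of ten counted steps the barrier shifts the same way, by +1.9 kcal/mol at one end and +3.8 kcal/mol at the other.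

This step's barrier by the rule is 2.4 kcal/mol plus 2.5 kcal/mol, which is 4.9 kcal/mol; in the conductor-like model of acetonitrile the calculation finds 5.4 kcal/mol, and that leaves 0.5 kcal/mol, inside the margin; with nothing added the gap would be 3.0 kcal/mol.

How often such an estimate holds was counted on some computed cases of the class; for further cases it may hold less often.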